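What happens, bond by bond, when this molecule closes its new ring?

Let us take it slowly and start at the reactant end of the path, with the reaction as drawn: `Clc1ccccc1-c1ccc[c:6]([N:8]=[N+:4]=[N-:9])[n:2]1>>Clc1ccccc1-c1ccc[c:6]2[n:8][n:4][n:9][n:2]12`.

Read the left side atom by atom. It shows two six-membered rings joined by a single bond, one of them carrying a chlorine atom next to that link, the other holding one ring nitrogen. That ring nitrogen is N2. Its neighbour C6 carries a chain of three nitrogen atoms: N8 sits on C6, N4 stands in the middle with a formal plus charge, and N9 is the terminal atom with a formal minus charge. The ring with the chlorine atom carries no label, and the drawing changes nothing there.

Now read the right side. N9 is bonded to N2, so a ring closes through C6, N8, N4, N9 and N2. As drawn, the product holds a five-membered ring fused to a six-membered ring. N2-N9 is the one new bond, and no bond is drawn as breaking. Other bonds belong to the change as well: C6-N8, N4-N8 and N4-N9 become part of the new aromatic ring.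

As drawn, from left to right, this step is an azide-tetrazole ring closure.

For the walk along the path, barriers are counted from the minimum at the reactant end of the path; unless something else is named they are given in electronic energy, in the gas phase, at B3LYP-D3(BJ)/def2-SVP. Also, the bond orders are of Wiberg's kind, in the IAO basis.

How many stages does the path have? The path has a single stage.

Where does the transition state lie? The transition state lies at 49% of the stretch of the path in which the bonds change. Judged by how far the bond changes have come, the transition state is early.

Now put your finger on N2 and N9 at that place: 49% into the stretch of the path in which the bonds change, the electronic energy at B3LYP-D3(BJ)/def2-SVP in the gas phase stands at 20.5 kcal/mol above the minimum at the reactant end of the path; N2-N9 is 1.97 Å long (bond order 0.46). The climb to the saddle point comes out as a barrier of 20.5 kcal/mol in electronic energy above the minimum at the reactant end of the path at B3LYP-D3(BJ)/def2-SVP in the gas phase, beside a barrier of 19.9 kcal/mol in electronic energy above the minimum at the reactant end of the path at ωB97M-V/def2-TZVP//B3LYP-D3(BJ)/def2-SVP in the gas phase.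

At which place on the path is N2-N9 half changed? N2-N9 is half changed at 60% of the stretch of the path in which the bonds change.

Keep your finger on N2-N9 for the next stop: 95% into the stretch of the path in which the bonds change, the electronic energy at B3LYP-D3(BJ)/def2-SVP in the gas phase stands at 7.8 kcal/mol above the minimum at the reactant end of the path; N2-N9 is 1.47 Å long (bond order 1.07).

The point at 95% of that stretch is not the path's end: its energy stands 5.4 kcal/mol above the minimum at the product end of the path. The calculation gives a 2.4 kcal/mol reaction energy in electronic energy between the minima at the two ends of the path at B3LYP-D3(BJ)/def2-SVP in the gas phase. With the geometries unchanged, a better level, ωB97M-V/def2-TZVP, gives this step a reaction energy of -3.2 kcal/mol. In electronic energy the step is therefore downhill, not uphill.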